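For the step `COC(=O)[C:7](=[O:1])[CH2:9][Si:8](C)(C)C>>COC(=O)[C:7]([O:1][Si:8](C)(C)C)=[CH2:9]`, which bonds change, what sits at the reacting atoms, and what barrier does the calculation give? The bond Si8-O1 has to form and the bond Si8-C9 has to break. As drawn, from left to right, this step is a 1,3-shift of a silyl group from carbon to oxygen.

The reactant `COC(=O)[C:7](=[O:1])[CH2:9][Si:8](C)(C)C` is a methyl ester with a ketone carbonyl group directly attached to the ester carbonyl carbon. C7 is the ketone carbon. It holds O1 by a double bond, and its two other bonds go to the ester carbon and to C9. O1 has no neighbour but C7. C9 is a methylene carbon: it bears two hydrogens and stands between C7 and Si8. Si8 carries three methyl groups, and C9 is its fourth carbon neighbour. The reacting atoms therefore make up a chain of O1, C7 and C9, with the silicon atom at the C9 end and the oxygen atom at the other end. The trimethylsilyl group moves as a unit, and its three silicon-methyl bonds stay as drawn. The ester group stays on C7, and its methoxy group and its own carbonyl oxygen carry no change as drawn.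

In the product `COC(=O)[C:7]([O:1][Si:8](C)(C)C)=[CH2:9]`, the new Si8-O1 bond places the trimethylsilyl group on O1, which now bears C7 and Si8. C7-O1 drops to a single bond and C9-C7 rises to a double bond, with C9 as a methylene end that bears its two hydrogens and nothing else.

Counted from the reactant at its lowest located minimum: electronic energies, gas phase, geometries from B3LYP-D3(BJ)/def2-SVP throughout. The barrier of this step: 37.3 kcal/mol at B3LYP-D3(BJ)/def2-SVP; 35.4 kcal/mol at B3LYP-D3(BJ)/def2-TZVP; the move, -1.9 kcal/mol. The 83 steps of its class computed alike show -1.6 kcal/mol in the median for that change, eight of ten between -2.1 kcal/mol and -1.2 kcal/mol: this step lies inside that span. For a next step of this class computed alike: add the class's median to the barrier at B3LYP-D3(BJ)/def2-SVP and allow for 0.5 kcal/mol: in eight of ten or more of these steps the sum lay that near the barrier at B3LYP-D3(BJ)/def2-TZVP. On this step itself 37.3 kcal/mol with the median added gives 35.7 kcal/mol, 0.3 kcal/mol from the 35.4 kcal/mol at B3LYP-D3(BJ)/def2-TZVP: within that allowance; with nothing added the two barriers lie 1.9 kcal/mol apart; this step is itself among the 83 steps counted.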